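Student: Can you walk me along the path of this reaction, from the two reactants to the ring they make?

Tutor: Gladly. Let's begin at the reactant end, with the structures themselves. Here is the reaction as drawn, with labels on the reacting atoms: `C1CC1[N+:2](=[CH2:7])[O-:6].FC(F)[C:8]1=[CH:1]CCC1>>FC(F)[C@@:8]12CCC[C@@H:1]1[CH2:7][N:2](C1CC1)[O:6]2`. As drawn, from left to right, this step is a 1,3-dipolar cycloaddition of a nitrone to an alkene. The ring that holds the reacting double bond sits under the dipole's middle atom, and the group on that ring's reacting carbon points away from that atom.

Read the left side slowly. In the nitrone, C7 is a methylene carbon joined by a double bond to N2. N2 bears the formal positive charge and a three-membered carbon ring, and O6, joined to N2, bears the formal negative charge. So the three atoms C7, N2 and O6 make up the dipole. In the alkene, C8 and C1 are the two ends of a double bond inside a five-membered carbon ring. C8 carries the difluoromethyl group, and C1 carries a hydrogen.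

Now the right side. Two bonds form, C7-C1 and O6-C8. Notice that each new bond joins one end of the dipole to one end of the alkene double bond. C7-N2 drops to a single bond, and C1-C8 drops to a single bond. The product holds a new ring of five atoms, running N2, O6, C8, C1, C7 and back to N2, and this ring shares C8 and C1 with the five-membered carbon ring. The formal charges on N2 and O6 are gone, N2 keeps its three-membered ring, and C8 keeps the difluoromethyl group.

Two conventions for the numbers to come. Unless the sentence names something else, read every energy as electronic energy at B3LYP-D3(BJ)/def2-SVP in the gas phase and every barrier as measured from the complex of the two partners. By bond order is meant the Wiberg bond order in the IAO basis, by charge the IAO charge.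

With those in hand, take the atom pairs C7 and C1, O6 and C8: the point at 4% of the stretch of the path in which the bonds change has an electronic energy at B3LYP-D3(BJ)/def2-SVP in the gas phase of 5.8 kcal/mol above the complex of the two partners, with 2.63 Å for C7-C1 (bond order 0.07), 2.54 Å for O6-C8 (0.06).

Where does the transition state lie? The transition state is reached at 45% of the stretch of the path in which the bonds change.

How high is that transition state? The calculation finds a barrier that comes to 15.5 kcal/mol in electronic energy above the complex of the two partners at B3LYP-D3(BJ)/def2-SVP in the gas phase. Right beside it stands a barrier that comes to 19.1 kcal/mol in electronic energy above the complex of the two partners at ωB97M-V/def2-TZVP//B3LYP-D3(BJ)/def2-SVP in the gas phase.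

How far have the bond changes come at the transition state? Judged by how far the bond changes have come, the transition state is early. The path runs in one stage.

Turn again to C7-C1 and O6-C8: the point at 49% of the stretch of the path in which the bonds change has an electronic energy at B3LYP-D3(BJ)/def2-SVP in the gas phase of 15.4 kcal/mol above the complex of the two partners, with 2.01 Å for C7-C1 (bond order 0.53), 2.14 Å for O6-C8 (0.35). The path goes on beyond the point at 49% of that stretch: the energy there is still 39.0 kcal/mol above the minimum at the product end of the path. The calculation gives a -23.6 kcal/mol reaction energy in electronic energy between the minima at the two ends of the path at B3LYP-D3(BJ)/def2-SVP in the gas phase.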